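`CC/[N:9]=[C:7](\C)[N:8](C1CC1)[C:4](C)=O>>CC[N:9](/[C:7](C)=[N:8]/C1CC1)[C:4](C)=O`

`CC/[N:9]=[C:7](\C)[N:8](CC(=O)OC)[C:4](C)=O>>CC[N:9](/[C:7](C)=[N:8]/CC(=O)OC)[C:4](C)=O`

The two reactions shown share their class: either one, taken from left to right as drawn, is a 1,3-shift of an acyl group between the two nitrogens of an amidine.

Both reactions are built on the same frame: C7 carries a methyl group and is bonded to two nitrogens, N8 and N9; N9 carries an ethyl group; and C4 is the carbonyl carbon of an acetyl group. On the left-hand side the acetyl group stands on N8, and N9 is the doubly bonded nitrogen. On the right-hand side the acetyl group stands on N9, and N8 is the doubly bonded nitrogen. Comparing the two sides, the same for both members, C4-N9 is a new bond and C4-N8 is gone, while N8-C7 rises to a double bond and C7-N9 drops to a single bond. The one group that is changed is the substituent on N8: a cyclopropyl group in the cyclopropyl member, a (methoxycarbonyl)methyl group in the (methoxycarbonyl)methyl member. On both sides of each reaction this group is bonded directly to N8, an atom whose bonds change. In the cyclopropyl member a ring carbon is the atom bonded to N8; in the (methoxycarbonyl)methyl member a methylene carbon is, with the ester group one atom beyond it.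

The structures of reactants and products were optimised once, at B3LYP-D3(BJ)/def2-SVP, and their harmonic frequencies come from that level too; reaction energies are ranked with their signs, the more negative being the lower, and not ranked at 1.0 kcal/mol or less apart; both reaction energies are defined alike: the difference between the reactant and the product, each at its lowest located minimum, with the left-hand side subtracted; neither the level nor the medium changes: each number is a reaction energy at B3LYP-D3(BJ)/def2-SVP in the gas phase; each free energy is that of ideal gases at 1 atm and 298.15 K.

The cyclopropyl member has a reaction energy of -3.9 kcal/mol in electronic energy, the (methoxycarbonyl)methyl member one of 0.7 kcal/mol: the cyclopropyl member is lower in reaction energy by 4.6 kcal/mol.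

For the reaction energy in free energy the calculation returns -2.6 kcal/mol for the cyclopropyl member and 0.3 kcal/mol for the (methoxycarbonyl)methyl member; the two differ by 2.9 kcal/mol, with the cyclopropyl member the lower.

The (methoxycarbonyl)methyl member's reaction energy less the cyclopropyl member's equals the energy of an exchange on paper, in which the (methoxycarbonyl)methyl member's reaction runs forwards and the cyclopropyl member's backwards.

On going from electronic energy to free energy the reaction energy of the cyclopropyl member shifts by +1.3 kcal/mol, the one of the (methoxycarbonyl)methyl member by -0.4 kcal/mol; the difference between the two changes by 1.7 kcal/mol, from +4.6 kcal/mol to +2.9 kcal/mol.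

Within the class (68 counted pairs from 62 reactions), the median shift of a reaction energy is 0.4 kcal/mol in size, the median change of a difference 0.5 kcal/mol; eight in ten differences change by 0.9 kcal/mol or less; of 41 pairs with a lower member in electronic energy, that member is still the lower in free energy in 34, the other one in none, and the call is too close in 7; this pair was itself counted.

Looking ahead to the next pair of this class, take the difference in free energy to be its value in electronic energy: within 0.9 kcal/mol of that value eight times out of ten; the ranking is kept in 34 of 41 ranked pairs; in this class one reaction energy alone shifts no more than a difference changes: 0.4 kcal/mol against 0.5 kcal/mol in the median; the counts compare one setting with the other and give no verdict on the harmonic treatment.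

For this pair the rule is off by 1.7 kcal/mol, a miss outside the 0.9 kcal/mol that covers eight pairs in ten; and the cyclopropyl member keeps the lower reaction energy from electronic energy to free energy.

How often such an estimate holds was counted on some computed cases of the class; for further cases it may hold less often.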